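Question: for the displacement `CC[S-:8].Cc1ccc([CH2:6][Br:4])cc1>>CC[S:8][CH2:6]c1ccc(C)cc1.[Br-:4]`, what does "the barrier" amount to once the kind of energy and the level of theory are named?

Start from the drawn structures. The ethanethiolate `CC[S-:8]` carries its formal negative charge on S8, which is bonded to an ethyl group. In `Cc1ccc([CH2:6][Br:4])cc1` the reacting carbon C6 is a methylene group that bears Br4 and is attached to a benzene ring; a methyl group sits at the para position of that ring. S8-C6 forms and C6-Br4 breaks, which gives the thioether `CCSCc1ccc(C)cc1` and the anion `[Br-]`.

From these structures the forecaster reasoned that a polarizable sulfur anion should bond to carbon cheaply. It reasoned that the polar aprotic medium would leave this anion only weakly shielded. Bromide was thought to leave readily, since its bond to carbon was pictured as weak and the anion as able to carry the charge. The forecaster argued that the ring next to C6 would stabilise the flattening carbon at the saddle point, and that the para methyl group would add to this. It therefore expected a climb below that of a simple primary alkyl bromide. For the reaction energy, the forecaster argued that the new bond to sulfur should be the stronger one and that bromide would be comfortably solvated, so it expected energy to be released.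

An energy now needs its convention: barriers are counted from the complex of the two partners; the geometries were optimised in that medium too; unless something else is named they are given in electronic energy, in a conductor-like polarizable continuum model of acetonitrile, at ωB97M-V/def2-TZVP//B3LYP-D3(BJ)/ma-def2-SVP (with p functions on hydrogen). For this saddle point the calculation finds a barrier of 8.2 kcal/mol in electronic energy above the complex of the two partners at ωB97M-V/def2-TZVP//B3LYP-D3(BJ)/ma-def2-SVP (with p functions on hydrogen) in a conductor-like polarizable continuum model of acetonitrile. The blind forecast of 10.0 kcal/mol for the barrier in electronic energy above the complex of the two partners at ωB97M-V/def2-TZVP//B3LYP-D3(BJ)/ma-def2-SVP (with p functions on hydrogen) in a conductor-like polarizable continuum model of acetonitrile lies 1.8 kcal/mol over the calculated value and counts as a hit. Regarding the energy of the whole step, the blind forecast of -16.0 kcal/mol for the reaction energy in electronic energy between the minima at the two ends of the path at ωB97M-V/def2-TZVP//B3LYP-D3(BJ)/ma-def2-SVP (with p functions on hydrogen) in a conductor-like polarizable continuum model of acetonitrile lies 22.8 kcal/mol over the calculated value.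

Next, the kind of energy is varied, one term at a time. With the vibrational ground-state term added, the same saddle point has a barrier of 7.5 kcal/mol in electronic energy with zero-point energy above the complex of the two partners at ωB97M-V/def2-TZVP//B3LYP-D3(BJ)/ma-def2-SVP (with p functions on hydrogen) in a conductor-like polarizable continuum model of acetonitrile. The enthalpy of activation is the difference in enthalpy between the saddle point and the chosen starting point, that is, the electronic energy with the zero-point and thermal terms included. Here it appears as a barrier of 7.2 kcal/mol in enthalpy above the complex of the two partners at ωB97M-V/def2-TZVP//B3LYP-D3(BJ)/ma-def2-SVP (with p functions on hydrogen) in a conductor-like polarizable continuum model of acetonitrile. Including the entropy term in the harmonic treatment yields a barrier of 9.0 kcal/mol in free energy (harmonic, 1 atm) above the complex of the two partners at ωB97M-V/def2-TZVP//B3LYP-D3(BJ)/ma-def2-SVP (with p functions on hydrogen) in a conductor-like polarizable continuum model of acetonitrile. Changing only the standard state leaves a barrier of 9.0 kcal/mol in free energy (harmonic, 1 M) above the complex of the two partners at ωB97M-V/def2-TZVP//B3LYP-D3(BJ)/ma-def2-SVP (with p functions on hydrogen) in a conductor-like polarizable continuum model of acetonitrile. Treating the low modes in the other way results in a barrier of 8.1 kcal/mol in free energy (low modes after Grimme, 1 atm) above the complex of the two partners at ωB97M-V/def2-TZVP//B3LYP-D3(BJ)/ma-def2-SVP (with p functions on hydrogen) in a conductor-like polarizable continuum model of acetonitrile.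

Finally, the level of theory is varied while the structures stay fixed: on the geometries optimised at B3LYP-D3(BJ)/ma-def2-SVP (with p functions on hydrogen), the saddle point's and those of the minima on both sides, the barrier in electronic energy above the complex of the two partners in a conductor-like polarizable continuum model of acetonitrile comes to 3.4 kcal/mol at B3LYP-D3(BJ)/ma-def2-SVP (with p functions on hydrogen), 2.5 kcal/mol at B3LYP-D3(BJ)/def2-TZVP, 7.2 kcal/mol at M06-2X/def2-TZVP, 9.0 kcal/mol at ωB97X-D/def2-TZVP and 8.2 kcal/mol at ωB97M-V/def2-TZVP.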